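Question: how high is the barrier for the addition of `[N-:5]=[N+:9]=[N:2]c1cccc(F)c1` to `C[C:7]1=[CH:3]C1`, and what does its transition state look like?

The forecaster could see the two drawn reactants, the drawn product, the list of bonds that change, and the method that was to be used. It could see no energy, no distance and no bond order. From the drawings alone the following can be read. Partner A is `[N-:5]=[N+:9]=[N:2]c1cccc(F)c1`, which bears N2, N5 and N9, and partner B is `C[C:7]1=[CH:3]C1`, which bears C3 and C7. The three nitrogen atoms form a chain, with N2 attached to the fluorinated aryl ring and N9 in the middle. C3 and C7 share the double bond of a three-membered ring, and C7 carries the methyl group while C3 carries a hydrogen. In the product, N2-C3 forms and N5-C7 forms, so a new ring is fused onto the small one. The labelled reaction is `Fc1cccc([N:2]=[N+:9]=[N-:5])c1.C[C:7]1=[CH:3]C1>>C[C@@:7]12C[C@@H:3]1[N:2](c1cccc(F)c1)[N:9]=[N:5]2`.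

The forecaster reasoned that the small ring would make the alkene much more reactive toward the azide than an ordinary alkene. It thought that the methyl group on C7 would help further. The electronic part of the climb was expected to be small, and the forecaster assumed that the cost of bringing two molecules together would supply the rest of the free-energy barrier. On the geometry, the forecaster argued that the bond to the hydrogen-bearing carbon should be further along. The bond to the methyl-bearing carbon was expected to trail, and the forecaster guessed a greater distance for it. The forecaster judged that the reaction would release much free energy through two new sigma bonds and the opening of the alkene. It concluded that the saddle point should therefore come early, with both new bonds still long.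

Now the calculation, geometry before energy. The reacting atoms N2, N9, N5, C7 and C3 make up a ring of five atoms at the saddle point, and the path runs in one stage. For the bond at the aryl-bearing nitrogen, the optimised structure has an N2-C3 distance of 2.26 Å at the transition state. On this distance, the forecast of 2.20 Å for N2-C3 is 0.06 Å shorter than the calculated value and counts as a hit. At the other end of the nitrogen chain the same structure shows an N5-C7 distance of 2.22 Å. The forecast of 2.40 Å for N5-C7 is 0.18 Å longer than the calculated value. The path finishes with an N2-C3 distance of 1.43 Å at the product end of the path and an N5-C7 distance of 1.45 Å.

The next question is how far the bonding has come at these distances. A word on definitions: the charges are IAO charges and the bond orders are of Wiberg's kind, in the IAO basis, at B3LYP-D3(BJ)/def2-SVP. By this measure N2-C3 has covered 24% of the way to its product bond order at the transition state, and N5-C7 has covered 26% of the way to its product bond order. The alkene bond appears as C3-C7 with a bond order of 1.58. Concerning the place of the saddle point on the path, the blind forecast that the transition state would be early holds: the saddle point is early.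

What remains is the energy. The convention is this: unless something else is named, an energy here is a free energy (harmonic, 1 atm) at ωB97M-V/def2-TZVP on geometries from B3LYP-D3(BJ)/def2-SVP in the gas phase, and a barrier is counted from the separated molecules. A split of the electronic climb into its parts is available: the 16.2 kcal/mol of electronic energy to distort partner A, the 6.2 kcal/mol of electronic energy to distort partner B and the electronic interaction energy of -12.6 kcal/mol between them add up to the barrier of 9.8 kcal/mol in electronic energy above the separated molecules at B3LYP-D3(BJ)/def2-SVP in the gas phase. Across the whole reaction the computed balance is a -37.8 kcal/mol reaction energy in free energy (harmonic, 1 atm) between the separate, relaxed molecules of the two sides at ωB97M-V/def2-TZVP//B3LYP-D3(BJ)/def2-SVP in the gas phase. The answer to the first part of the question is a barrier of 28.0 kcal/mol in free energy (harmonic, 1 atm) above the separated molecules at ωB97M-V/def2-TZVP//B3LYP-D3(BJ)/def2-SVP in the gas phase. As to the height, the blind forecast of 22.0 kcal/mol for the barrier in free energy (harmonic, 1 atm) above the separated molecules at ωB97M-V/def2-TZVP//B3LYP-D3(BJ)/def2-SVP in the gas phase lies 6.0 kcal/mol under the calculated value.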